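Two bonds must be made in `O=C1CC[N+:1](=[CH2:5])[N-:3]1.c1coc(C[C:7]#[CH:9])n1>>O=C1CC[N:1]2[CH2:5][C:7](Cc3ncco3)=[CH:9][N:3]12`: C5-C7 and N3-C9. As drawn, from left to right, this step is a 1,3-dipolar cycloaddition of an azomethine imine to an alkyne. The reactant `[CH2:5]=[N+:1]1CCC(=O)[N-:3]1` is a five-membered ring in which N1 and N3 stand side by side. N1 has a formal positive charge and a double bond to the methylene carbon C5, while N3 has a formal negative charge and a bond to the carbonyl carbon. The partner `[CH:9]#[C:7]Cc1ncco1` is a terminal alkyne: C9 bears the hydrogen, and C7 bears a methylene group linked to an oxazole ring. C5 has to bond to C7, and N3 to C9. C5-N1 drops to a single bond, and C7-C9, a triple bond as drawn, is a double bond in the product `O=C1CC[N:1]2[CH2:5][C:7](Cc3ncco3)=[CH:9][N:3]12`. That product carries a second five-membered ring, built from N1, C5, C7, C9 and N3.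

The saddle point of this step and the minima on both sides were optimised at B3LYP-D3(BJ)/def2-SVP in the gas phase, and each other level is a single point on those geometries. How high is the barrier at the optimisation level? What do the two single-point levels give for this saddle point? Unless something else is named, barriers are counted from the separated molecules and given in electronic energy, in the gas phase, at B3LYP-D3(BJ)/def2-SVP. The optimisation level itself yields a barrier of 2.8 kcal/mol at B3LYP-D3(BJ)/def2-SVP in the gas phase, in electronic energy, above the separated molecules. The first single-point level gives a barrier of 11.2 kcal/mol at B3LYP/6-31G(d)//B3LYP-D3(BJ)/def2-SVP in the gas phase, in electronic energy, above the separated molecules. The second single-point level returns a barrier of 9.1 kcal/mol at M06-2X/def2-TZVP//B3LYP-D3(BJ)/def2-SVP in the gas phase, in electronic energy, above the separated molecules.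

What of the energy between the two sides of the equation? The optimisation level yields a -62.9 kcal/mol reaction energy at B3LYP-D3(BJ)/def2-SVP in the gas phase, in electronic energy, between the separate, relaxed molecules of the two sides. The first single-point level gives a -55.0 kcal/mol reaction energy at B3LYP/6-31G(d)//B3LYP-D3(BJ)/def2-SVP in the gas phase, in electronic energy, between the separate, relaxed molecules of the two sides. The second returns a -56.9 kcal/mol reaction energy at M06-2X/def2-TZVP//B3LYP-D3(BJ)/def2-SVP in the gas phase, in electronic energy, between the separate, relaxed molecules of the two sides.

How far does each single-point barrier stand from that of the optimisation level? Taking the levels in the same order, with B3LYP-D3(BJ)/def2-SVP as the reference, B3LYP/6-31G(d)//B3LYP-D3(BJ)/def2-SVP gives a barrier, counted from the separated molecules, that is 8.4 kcal/mol higher, in electronic energy in the gas phase. For the second single-point level, with B3LYP-D3(BJ)/def2-SVP as the reference, M06-2X/def2-TZVP//B3LYP-D3(BJ)/def2-SVP gives a barrier, counted from the separated molecules, that is 6.3 kcal/mol higher, in electronic energy in the gas phase.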